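`C[C:5](Cl)=[C:8]=O.C1C[CH:4]=[CH:2]O1`

Let us start with the bonds. Two new bonds are needed: C5-C4 forms and C8-C2 forms. Look at the partners, `C[C:5](Cl)=[C:8]=O` and `C1C[CH:4]=[CH:2]O1`. C5 carries a methyl group and a chlorine, and C8 is the carbonyl carbon next to it. C2 is the ring carbon bonded to oxygen, and C4 is its neighbour across the double bond. In the drawn structures C5-C8 drops to a single bond, and C2-C4 drops to a single bond as well. What closes? A four-membered ring, fused to the five-membered ether ring, as you see in `C[C@@:5]1(Cl)[C:8](=O)[C@H:2]2OCC[C@@H:4]12`.

Now the question you came for: how high is the barrier? And a second one: does that question have just one answer for one saddle point? You need a convention before any number means anything. Here energies are given in electronic energy at ωB97M-V/def2-TZVP//B3LYP-D3(BJ)/def2-SVP in the gas phase, unless something else is named, and a barrier is counted from the separated molecules.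

On that footing the calculation finds a barrier in electronic energy above the separated molecules at ωB97M-V/def2-TZVP//B3LYP-D3(BJ)/def2-SVP in the gas phase that comes to 26.4 kcal/mol. That is the bare value. What comes next? Zero-point energy is the vibrational energy that a molecule keeps even in its lowest vibrational state. With it included you get a barrier in electronic energy with zero-point energy above the separated molecules at ωB97M-V/def2-TZVP//B3LYP-D3(BJ)/def2-SVP in the gas phase that comes to 27.5 kcal/mol.

Then the thermal terms. As for enthalpy, going from electronic energy to enthalpy at B3LYP-D3(BJ)/def2-SVP in the gas phase moves the barrier, counted from the separated molecules, by 0.1 kcal/mol, which counts as about the same. The saddle point then shows a barrier in enthalpy above the separated molecules at ωB97M-V/def2-TZVP//B3LYP-D3(BJ)/def2-SVP in the gas phase that comes to 26.5 kcal/mol.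

What about free energy? Here going from electronic energy to free energy (harmonic, 1 atm) at B3LYP-D3(BJ)/def2-SVP in the gas phase raises the barrier, counted from the separated molecules, by 14.8 kcal/mol. The same saddle point now carries a barrier in free energy (harmonic, 1 atm) above the separated molecules at ωB97M-V/def2-TZVP//B3LYP-D3(BJ)/def2-SVP in the gas phase that comes to 41.2 kcal/mol.

Does the handling of the low modes matter? With that treatment the computed value is a barrier in free energy (low modes after Grimme, 1 atm) above the separated molecules at ωB97M-V/def2-TZVP//B3LYP-D3(BJ)/def2-SVP in the gas phase that comes to 41.4 kcal/mol.

One item remains, the standard state. Keep the harmonic treatment, change the standard state, and you arrive at a barrier in free energy (harmonic, 1 M) above the separated molecules at ωB97M-V/def2-TZVP//B3LYP-D3(BJ)/def2-SVP in the gas phase that comes to 39.3 kcal/mol.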